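What could the forecaster see, and what could it not? It had the drawn step in front of it, `[CH2:6]=[O+:8][O-:9].CSc1ccc([CH:4]=[CH2:1])cc1>>CSc1ccc([C@@H:4]2[O:9][O:8][CH2:6][CH2:1]2)cc1`, along with the bonds that change. It had no orbital energy, no length and no barrier from the calculation. As drawn, from left to right, this step is a 1,3-dipolar cycloaddition of a carbonyl oxide to an alkene. Partner A is `[CH2:6]=[O+:8][O-:9]`, which bears C6, O8 and O9, and partner B is `[CH2:1]=[CH:4]c1ccc(SC)cc1`, which bears C1 and C4.

What does the drawing itself settle? O8 carries a formal plus charge and O9 a formal minus charge, and C6 is a methylene end joined to O8. C1 is the terminal carbon of the alkene, and C4 is its inner carbon, which bears a benzene ring with a methylthio group in the para position. Two bonds form, C6-C1 and O9-C4. C6-O8 drops to a single bond, and C1-C4 drops to a single bond. The product carries a five-membered ring with two adjacent oxygens.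

From these structures the forecaster reasoned that C1 would be the nucleophilic end of the alkene. It expected the methylthio-bearing ring to stabilise positive character at C4. The forecaster argued that C6-C1 should be the tighter contact at the transition state. It expected O9-C4 to stay the longer contact. The forecaster thought that the electron-rich styrene would lower the barrier. It reasoned that the step would release energy, and it expected an early transition state with both forming bonds still long.

What has to be known before any of this can be weighed? An energy means nothing without its basis. Barriers are counted from the complex of the two partners; unless something else is named they are given in free energy (harmonic, 1 M), in the gas phase, at ωB97M-V/def2-TZVP//B3LYP-D3(BJ)/def2-SVP.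

How high is the climb? The calculation gives a barrier of 4.4 kcal/mol in free energy (harmonic, 1 M) above the complex of the two partners at ωB97M-V/def2-TZVP//B3LYP-D3(BJ)/def2-SVP in the gas phase. The blind forecast of 9.0 kcal/mol for the barrier in free energy (harmonic, 1 M) above the complex of the two partners at ωB97M-V/def2-TZVP//B3LYP-D3(BJ)/def2-SVP in the gas phase lies 4.6 kcal/mol over the calculated value.

And the whole step, from end to end? Next comes a reaction energy of -57.2 kcal/mol in free energy (harmonic, 1 M) between the minima at the two ends of the path at ωB97M-V/def2-TZVP//B3LYP-D3(BJ)/def2-SVP in the gas phase.

Which pair of frontier orbitals stands closer across the two partners? The gap from the HOMO of partner B to the LUMO of partner A at B3LYP-D3(BJ)/def2-SVP, 3.0 eV, is smaller than the gap from the HOMO of partner A to the LUMO of partner B at B3LYP-D3(BJ)/def2-SVP, 5.6 eV.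

Does charge pass between the partners on the way up? That question needs a definition. By bond order is meant the Wiberg bond order in the IAO basis, by charge the IAO charge, at B3LYP-D3(BJ)/def2-SVP. Partner B has given up 0.07 e of charge at the transition state, and partner A has taken up 0.07 e of charge at the transition state.

What does each partner pay to reach its shape at the saddle point, and what comes back? The electronic distortion energy of partner B at B3LYP-D3(BJ)/def2-SVP in the gas phase, 1.0 kcal/mol, is smaller than that of partner A, 2.2 kcal/mol. Against this cost stands an electronic interaction energy of -9.7 kcal/mol between the two distorted partners at the transition state at B3LYP-D3(BJ)/def2-SVP in the gas phase.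

Where do the atoms stand at that point? The optimised structure has a C6-C1 distance of 2.52 Å at the transition state, and the forecast of 2.20 Å for C6-C1 is 0.32 Å shorter than the calculated value. The finished bond shows a C6-C1 distance of 1.53 Å at the product end of the path.

The other new bond has an O9-C4 distance of 2.59 Å at the transition state. The forecast of 2.50 Å for O9-C4 is 0.09 Å shorter than the calculated value and counts as a hit. In the finished ring this bond shows an O9-C4 distance of 1.43 Å at the product end of the path.

A distance alone says nothing of the bonding, and the sceptic asks for that as well. At the saddle point there is a C6-C1 bond order of 0.18 at the transition state and an O9-C4 bond order of 0.11. Within the partners the same structure has a C6-O8 bond order of 1.46 and a C1-C4 bond order of 1.71.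

How far have the two new bonds come on their way to the product? C6-C1 stands at 17% of its change in bond order, and O9-C4 stands at 11% of its change in bond order. The two forming bonds have made 14% of their change in bond order on average. As to the look of the transition state, the blind forecast that the transition state would be early holds: the saddle point is early.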